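Which groups sit on or next to the reacting atoms? The step as drawn is `c1ccc([N+:2](=[CH2:8])[O-:7])cc1.C1[CH:3]=[CH:4]1>>c1ccc([N:2]2[CH2:8][C@H:3]3C[C@H:4]3[O:7]2)cc1`.

As drawn, from left to right, this step is a 1,3-dipolar cycloaddition of a nitrone to an alkene.

What does the left side hold? The nitrone carries a phenyl ring on N2, and N2 bears the formal positive charge and a double bond to C8, a methylene end. O7 bears the formal negative charge. In the alkene, the double bond C3-C4 lies inside a ring of three carbons, whose third member is a methylene group, and C3 and C4 each bear one hydrogen.

What does the right side hold? It holds one molecule with two rings besides the phenyl ring. A ring of five atoms, made up of N2, C8, C3, C4 and O7, shares the edge C3-C4 with the three-membered ring. C3 and C4 are stereocentres in this drawing.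

Which bonds are new? Two bonds form: C8-C3 joins the methylene end of the nitrone to one alkene carbon, and O7-C4 joins the oxygen to the other.

What is gone? C8-N2 drops to a single bond, and C3-C4 drops to a single bond. The drawing of the product carries no formal charge on N2 or O7.

A single level serves throughout, B3LYP-D3(BJ)/def2-SVP in the gas phase, for geometries and harmonic frequencies too; the class is one in which two molecules become one; both reaction energies are taken between the separate, relaxed molecules of the two sides, the reactant side's energy being taken off the product side's; 298.15 K, every species an ideal gas at 1 atm.

The correction of this step is +18.0 kcal/mol: its reaction energy is -61.4 kcal/mol in electronic energy and -43.4 kcal/mol in free energy.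

By itself the entropy term is +14.2 kcal/mol: of two molecules' translation and rotation only one molecule's is left in the product; beside the entropy term stands +3.8 kcal/mol of zero-point energy and thermal enthalpy.

Over all 22,021 computed steps in which two molecules become one, whatever their class, none larger than 28 non-hydrogen atoms, the middle one of the corrections is +18.1 kcal/mol; four in five stay between +16.1 kcal/mol and +19.7 kcal/mol; for a step whose class is not counted, that gives: electronic reaction energy plus 18.1 kcal/mol, margin 2.0 kcal/mol. The margin is too narrow for some kinds of joining, though, whose correction is only about 15 kcal/mol.

For the 493 steps counted in this class alone the correction has a median of +17.5 kcal/mol and spans +16.6 kcal/mol to +18.5 kcal/mol in four cases of five; the step told here stands inside that range.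

On a further step of the class the estimate of the reaction energy in free energy is its electronic reaction energy plus 17.5 kcal/mol, give or take 1.0 kcal/mol (how far that range reaches from its median); the two margins come from how far the corrections scatter; the error of the level itself is in neither.

The coarser rule, worked on this step, gives -43.3 kcal/mol where the calculation has -43.4 kcal/mol: 0.1 kcal/mol apart, inside the coarser rule's margin of 2.0 kcal/mol.

The class's rule on this step: -61.4 kcal/mol plus 17.5 kcal/mol gives -43.9 kcal/mol, 0.5 kcal/mol from the computed -43.4 kcal/mol, inside the class's margin of 1.0 kcal/mol; on this step the rule by the count of molecules is the closer of the two.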